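The forecaster had the structures before it and no number from any calculation. It could see which atoms were bonded, but no barrier and no length at the saddle point.

The reaction as drawn is `CCC(C)(C)[N:8](CCC[CH2:1][Br:2])[C@H]1C(=O)C(=O)[C@@H]1CNc1c(C)cc(Cl)cc1Cl>>CCC(C)(C)[N+:8]1([C@H]2C(=O)C(=O)[C@@H]2CNc2c(C)cc(Cl)cc2Cl)CCC[CH2:1]1.[Br-:2]`. Read left to right, the step is a cyclisation in which an amine displaces bromide from its own chain.

What can be read off the drawing? The reactant holds a four-membered ring with two ketone groups. N8 bears a branched pentyl group, a carbon of that ring, and a chain of four carbons whose far end is C1, and C1 bears Br2. N8-C1 forms and C1-Br2 breaks. The product holds a new five-membered ring. Its nitrogen carries a positive charge, and bromide is the anion.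

What barrier should such a step have? The forecaster reasoned that charge would separate between the neutral reactant and the ionic products. It argued that in the gas phase only the attraction within the ion pair would offset this cost. It judged the nitrogen a poor nucleophile. It expected the two large groups on the nitrogen to make a fourth bond costly, and it thought the neighbouring dione would draw electron density from the lone pair. Both effects should raise the barrier above that of a simple trialkylamine. The forecaster thought that polarised hydrogens and the large framework might offset part of this cost.

How long should the two changing bonds be at the transition state? The forecaster reasoned that the nitrogen would resist close approach. N8-C1 should therefore stay clearly longer than in the product. The forecaster also expected C1-Br2 to be strongly stretched, given the charge development demanded in the gas phase.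

How large is the barrier? Both energies and geometries were obtained with the neural network potential OrbMol v2. Barriers count from the path's first minimum, as gas-phase electronic energy. The step has a 27.8 kcal/mol barrier. The blind guess of 26.0 kcal/mol for the barrier was 1.8 kcal/mol too low. The barrier comes from a single starting conformer.

And the energy of the products? The calculation also gives a reaction energy of 9.3 kcal/mol between the two end minima, the products lying together as an ion pair.

How far has each bond come at the transition state? Bond orders are of Wiberg's kind, from GFN2-xTB.

What of N8-C1? The saddle point shows a bond order of 0.41 for N8-C1 at the saddle. The product has N8-C1 measuring 1.53 Å at the path's product end, and the saddle point has N8-C1 measuring 1.97 Å in the transition structure. The forecast of 2.10 Å for N8-C1 was 0.13 Å too long.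

What of C1-Br2? At the transition state the computation shows a bond order of 0.46 for C1-Br2. The reactant has C1-Br2 of length 1.95 Å at the reactant end, and the saddle point has C1-Br2 of length 2.53 Å at the saddle. The forecast of 2.60 Å for C1-Br2 was 0.07 Å too long. The potential approximates ωB97M-V in def2-TZVPD. The reaction energy is uphill only because nothing solvates the ions in the gas phase: in a polar solvent such a ring closure runs downhill, to the ammonium salt.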